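What has to be broken here, and what has to be made? Read it off `CCc1cccc([C:7]2=[CH:10][C:9](=[O:1])[C:8](=[O:6])[O:4]2)c1>>CCc1cccc([C:7]([CH:10]=[C:9]=[O:1])=[O:4])c1.[C-:8]#[O+:6]`: the bonds O4-C8 and C8-C9 break, and every other change lies between atoms already joined. As drawn, from left to right, this step is a loss of carbon monoxide from a furan-2,3-dione to an alpha-oxoketene.

Now walk through the reactant, `CCc1cccc([C:7]2=[CH:10][C:9](=[O:1])[C:8](=[O:6])[O:4]2)c1`. It holds a five-membered ring with one oxygen in it. Go round that ring with your finger: O4, C7, C10, C9, C8, and back to O4. What sits on each of these atoms? C7 carries the aryl group, a phenyl ring with an ethyl group meta to the point of attachment. C10 carries one hydrogen, and it is the only ring carbon that has one. C9 carries O1 as a ketone oxygen. C8 carries O6 as a carbonyl oxygen, and it stands between C9 and the ring oxygen O4. Look at C8 again: O4-C8 and C8-C9 are the two ring bonds of this one atom. Cut both, and C8 departs with O6 and nothing else. What is that fragment? It is carbon monoxide, `[C-:8]#[O+:6]`, and C8-O6, a double bond in the reactant, is drawn there as a triple bond.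

And what remains of the ring? An open chain, `CCc1cccc([C:7](=[O:4])[CH:10]=[C:9]=[O:1])c1`, which runs from the aryl group through C7 and C10 to C9 and ends at O1. O4 stays on C7, and O4-C7 rises to a double bond, which makes C7 a ketone carbon bearing the aryl group. C10-C7 drops to a single bond. C9-C10 rises to a double bond. O1 stays on C9, which now has double bonds to both of its neighbours: that is the ketene end of the chain. C10 keeps its hydrogen and C7 keeps its aryl group. Does the aryl ring or its ethyl group take part? None of their bonds stands among those that change. One molecule goes in, and two come out.

Counted from the minimum at the reactant end of the path, the energies are electronic, at B3LYP-D3(BJ)/def2-SVP in the gas phase; how far a bond has come is measured by the share made of its change in Wiberg bond order from end to end of the path. This step's barrier is 28.7 kcal/mol and its reaction energy +19.5 kcal/mol. At the saddle point O4-C8 measures 2.07 Å (bond order 0.25) and C8-C9 measures 2.09 Å (bond order 0.35). The 158 steps of its class, computed alike, have a median of 69% for how far the two breaking bonds have come at the saddle point, and eight of ten lie between 65% and 74%; here it is 68% on the mean: this step lies inside that span. Of these steps the half with a reaction energy of +18.8 kcal/mol or under has its saddle points at a median of 67%, the other half at 72%: in this class the bonds have come less far at the saddle points of the less uphill steps; this step is of the more uphill half. Beside two other classes computed alike, from the most downhill on, each with its median reaction energy and the median of how far the bonds have come at its saddle points: 166 steps of the kind an intramolecular Diels-Alder reaction: -36.3 kcal/mol, 35%; 43 steps of the kind a retro-Diels-Alder loss of an alkene from a bicyclooctadiene to an arene: -10.3 kcal/mol, 50%; this step's own class, 158 steps: +18.8 kcal/mol, 69%. Over the steps of this step's class the bond in O4-C8's place is the further along at the saddle point in 78 of every 100, the one in C8-C9's place in 0; in 22 the two are level or no call can be made; in this step O4-C8 is the further along. A next step of this step's class has 5 points to allow for around the class's median: eight of ten or more of its steps keep within that; less far the less uphill that next step is.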